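Read from left to right, the drawing `CC[C:6](=[O:7])[C@@:2](O)([O-:5])[CH:4]1OCCO1>>CC[C@:6]([O-:7])([C:2](O)=[O:5])[CH:4]1OCCO1` puts four groups on C2: the negatively charged oxygen O5, a hydroxyl group, the ketone carbon C6 and the ring carbon C4. C6 bears O7 as its carbonyl oxygen, and it also bears an ethyl group. C4 carries one hydrogen and two ring oxygens. The ring in the drawing has five members: two oxygen atoms and three carbon atoms.

On the right-hand side, C4 stands on C6, which carries O7 as a negatively charged oxygen, the ethyl group and C2. There C2 carries O5 as a carbonyl oxygen and the hydroxyl group, which makes it the carbon of a carboxylic acid group. Each side has a single formal negative charge: on O5 at the left, on O7 at the right. The ring, the ethyl group and the hydroxyl group are drawn alike on both sides.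

As drawn, from left to right, this step is a 1,2-shift of a carbon group in the hydroxide adduct of an aliphatic 1,2-diketone, the migration step of the benzilic acid rearrangement.

As drawn, C4-C6 forms and C2-C4 breaks. C2 and C6 are joined on both sides, so C4 moves to the adjacent carbon. In the same step O5-C2 rises to a double bond and C6-O7 drops to a single bond.

Barriers are counted from the minimum at the reactant end of the path; unless something else is named they are given in electronic energy, in a conductor-like polarizable continuum model of water, at B3LYP-D3(BJ)/ma-def2-SVP (with p functions on hydrogen); the geometries were optimised in that medium too. The bond orders are of Wiberg's kind, in the IAO basis.

The atom to watch is C4, with its distances to C6 and to C2: at 3% of the stretch of the path in which the bonds change the electronic energy at B3LYP-D3(BJ)/ma-def2-SVP (with p functions on hydrogen) in a conductor-like polarizable continuum model of water is 6.6 kcal/mol above the minimum at the reactant end of the path, with C4-C6 at 2.42 Å (bond order 0.03), C2-C4 at 1.64 Å (0.82).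

The next place on the path is the transition state, where C2, C4 and C6 are the atoms in question. Where does the transition state lie? The transition state comes at 42% of the stretch of the path in which the bonds change. How high is it? The calculation has a barrier in electronic energy above the minimum at the reactant end of the path at B3LYP-D3(BJ)/ma-def2-SVP (with p functions on hydrogen) in a conductor-like polarizable continuum model of water that comes to 18.8 kcal/mol. Beside that barrier stands a barrier in electronic energy above the minimum at the reactant end of the path at ωB97M-V/def2-TZVP//B3LYP-D3(BJ)/ma-def2-SVP (with p functions on hydrogen) in a conductor-like polarizable continuum model of water that comes to 23.6 kcal/mol.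

How far have C4-C6 and C2-C4 changed at that saddle point? The two forming and breaking bonds have made 45% of their change in bond order at the transition state, on average: by that measure (under 40% early, over 60% late) it is central; where it lies on the way, in per cent of the stretch, is another measure. Which of the two bonds has come further there? C2-C4 is further along than C4-C6 at the transition state. Do the two bonds change together or one after the other? Along the path C4-C6 lags behind C2-C4. For each bond on its own, C2-C4 reaches half of its change at 33% of the stretch of the path in which the bonds change, and C4-C6 reaches half of its change at 63% of that stretch.

Turn now to C4-C6, the new bond, and to C2-C4: at 98% of the stretch of the path in which the bonds change the electronic energy at B3LYP-D3(BJ)/ma-def2-SVP (with p functions on hydrogen) in a conductor-like polarizable continuum model of water is 1.7 kcal/mol above the minimum at the reactant end of the path, with C4-C6 at 1.67 Å (bond order 0.81), C2-C4 at 2.36 Å (0.03).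

At 98% of that stretch the path is not yet at its end: the energy there lies 6.3 kcal/mol above the minimum at the product end of the path. The step comes with a -4.6 kcal/mol reaction energy in electronic energy between the minima at the two ends of the path at B3LYP-D3(BJ)/ma-def2-SVP (with p functions on hydrogen) in a conductor-like polarizable continuum model of water.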